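Which bonds form when `CC1=[N+]([O-])CCC1` adds across the triple bond of `CC#CCC`, and how high is the barrier for each of the two orientations?

Start with the groups on the reacting atoms. In `C[C:5]1=[N+:7]([O-:9])CCC1` the ring carbon C5 carries a methyl group and is doubly bonded to the positively charged N7, which carries the negatively charged O9. C5 and N7 both belong to a five-membered ring. In `CC[C:8]#[C:3]C` the triple bond joins C3, which carries a methyl group, to C8, which carries an ethyl group.

Two orientations are open. In path 1, `C[C:5]1=[N+:7]([O-:9])CCC1.CC[C:8]#[C:3]C>>CC[C:8]1=[C:3](C)[C@@:5]2(C)CCC[N:7]2[O:9]1`, C5-C3 and O9-C8 form. In path 2, `C[C:5]1=[N+:7]([O-:9])CCC1.CC[C:8]#[C:3]C>>CC[C:8]1=[C:3](C)[O:9][N:7]2CCC[C@@:5]21C`, C5-C8 and O9-C3 form. Each path closes a new five-membered ring that shares C5 and N7 with the old ring. In both, C5-N7 drops to a single bond and the triple bond between C3 and C8 drops to a double bond. Path 1 places the methyl-bearing carbon on C5 and the ethyl-bearing carbon on O9, and path 2 does the reverse.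

The forecaster reasoned that methyl and ethyl would be weak donors of nearly equal strength. It expected almost no electronic preference between the two ends of the triple bond. The forecaster judged that the approach to C5 would be the most demanding part of either transition state. Placing the methyl-bearing C3 beside C5 should cost slightly less than placing the ethyl-bearing C8 there. Yet the extra carbon of the ethyl group could turn aside, and the forecaster thought that this difference would be small. The forecaster expected that the two barriers would be about the same.

Unless something else is named, an energy here is an electronic energy at ωB97M-V/def2-TZVP on geometries from B3LYP-D3(BJ)/def2-SVP in the gas phase and a barrier is counted from the separated molecules. The blind forecast that the two barriers would come out about the same holds: the barrier in electronic energy above the separated molecules at ωB97M-V/def2-TZVP//B3LYP-D3(BJ)/def2-SVP in the gas phase on path 1, 16.3 kcal/mol, and that on path 2, 15.9 kcal/mol, are about the same.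

What does each transition state look like? In both paths the reacting atoms form a ring of five atoms. Charges are IAO charges and bond orders are Wiberg bond orders in the IAO basis, at B3LYP-D3(BJ)/def2-SVP. Turning to the new bonds, C5-C3 has made 34% of its change in bond order at the transition state of path 1, and O9-C8 has made 31% of its change in bond order. On the other orientation, C5-C8 has made 34% of its change in bond order at the transition state of path 2, and O9-C3 has made 30% of its change in bond order. The transition state is early in both paths.

What of the two alkyne carbons at this point? C3 is the partner of C5 on path 1, and C8 is its partner on path 2. The alkyne carbons of path 1 carry -0.14 e on C3 at the transition state of path 1 and 0.01 e on C8. Those of path 2 carry -0.14 e on C8 at the transition state of path 2 and 0.01 e on C3. Turning to the reacting atoms of the other partner, the two paths are about the same in the charge on C5 and the charge on O9, all at the transition state.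

Now the two barriers side by side: the barrier in electronic energy above the separated molecules at ωB97M-V/def2-TZVP//B3LYP-D3(BJ)/def2-SVP in the gas phase of path 2 and that of path 1 lie 0.4 kcal/mol apart, which counts as about the same. On the choice between the orientations, path 2 and path 1 lie too close to name a winner. For the two products, the reaction energy in electronic energy between the separate, relaxed molecules of the two sides at ωB97M-V/def2-TZVP//B3LYP-D3(BJ)/def2-SVP in the gas phase on path 1, -46.5 kcal/mol, and that on path 2, -46.1 kcal/mol, are about the same. For the energies from the geometry calculation itself, the barrier in electronic energy above the separated molecules at B3LYP-D3(BJ)/def2-SVP in the gas phase on path 1, 11.8 kcal/mol, and that on path 2, 11.5 kcal/mol, are about the same.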